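`O=c1o[cH:9][cH:8][cH:7][c:4]1F.C[C:3]#[C:6]c1ccccc1>>C[C:3]1=[C:6](c2ccccc2)[C@@H:9]2OC(=O)[C@@:4]1(F)[CH:7]=[CH:8]2`

`O=c1o[cH:9][cH:8][cH:7][c:4]1F.CO[C:6]#[C:3]C>>CO[C:6]1=[C:3](C)[C@:4]2(F)C(=O)O[C@H:9]1[CH:8]=[CH:7]2`

The two reactions shown share their class: either one, taken from left to right as drawn, is a Diels-Alder reaction of a 2-pyrone with an alkyne.

Same in both: the pyrone on the left-hand side, `O=c1o[cH:9][cH:8][cH:7][c:4]1F`, with fluorine on C4, next to the ring carbonyl carbon, and with C9 attached to the ring oxygen. Its partner on that side is an alkyne with a methyl group on C3: `C[C:3]#[C:6]c1ccccc1` in the phenyl member, `C[C:3]#[C:6]OC` in the methoxy member. The right-hand side of each reaction is one bridged bicyclic molecule: `C[C:3]1=[C:6](c2ccccc2)[C@H:9]2[CH:8]=[CH:7][C@:4]1(F)C(=O)O2` for the phenyl member, `CO[C:6]1=[C:3](C)[C@@:4]2(F)[CH:7]=[CH:8][C@@H:9]1OC2=O` for the methoxy member. C4 and C9 are its bridgeheads, joined by three bridges: C3 and C6, C7 and C8, and the carbonyl carbon with the ring oxygen.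

The right-hand side has two bonds that the left-hand side lacks, and they are the same in both members: C4-C3 and C9-C6. No link between two atoms is gone. The triple bond C3-C6 drops to a double bond. In the pyrone as drawn, C4-C7 and C8-C9 each drop to a single bond, and C7-C8 rises to a double bond.

The changed group is on C6: a phenyl ring in the phenyl member, a methoxy group joined through its oxygen in the methoxy member. On the left-hand side it sits directly on the alkyne carbon C6, an atom whose bonds change. On the right-hand side it sits on that same atom, which carries the new bond to C9 and the double bond to C3.

Reaction energies are ranked with their signs, the more negative being the lower, and not ranked at 1.0 kcal/mol or less apart; one definition serves both members: right-hand side less left-hand side, taken between the separate, relaxed molecules of the two sides; the reaction energies compared are electronic ones, for the gas phase; the four numbers rest on the structures optimised at B3LYP-D3(BJ)/def2-SVP.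

For the reaction energy at B3LYP-D3(BJ)/def2-SVP the calculation returns -36.3 kcal/mol for the phenyl member and -43.7 kcal/mol for the methoxy member; the two differ by 7.4 kcal/mol, with the methoxy member the lower.

At B3LYP-D3(BJ)/def2-TZVP the phenyl member shows a reaction energy of -29.4 kcal/mol, the methoxy member one of -36.8 kcal/mol; the two differ by 7.4 kcal/mol, with the methoxy member the lower.

Subtracting the phenyl member's reaction energy from the methoxy member's gives the energy of a formal exchange: the methoxy member's reaction forwards, the phenyl member's backwards.

The phenyl member's reaction energy shifts by +6.9 kcal/mol between B3LYP-D3(BJ)/def2-SVP and B3LYP-D3(BJ)/def2-TZVP; the methoxy member's shifts by +6.9 kcal/mol; the difference is -7.4 kcal/mol both times: unchanged to the tenth.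

Within the class (533 counted pairs from 315 reactions), 0.5 kcal/mol is the median size of a difference's change, 7.0 kcal/mol that of a reaction energy's shift; in eight pairs out of ten the change is 1.0 kcal/mol or less; a lower member is named at B3LYP-D3(BJ)/def2-SVP in 414 pairs; at B3LYP-D3(BJ)/def2-TZVP that member stays lower in 377, gives way in none, and the call is too close in 37; that count includes this pair.

Given a further pair from this class, estimate the difference at B3LYP-D3(BJ)/def2-TZVP by the one at B3LYP-D3(BJ)/def2-SVP; eight times out of ten the two lie within 1.0 kcal/mol; of the 414 ranked pairs the ranking survives in 377; single reaction energies are shifted at least twice as much, 7.0 kcal/mol against 0.5 kcal/mol in the median; whether either level is right in itself, these counts do not say.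

The rule holds exactly here: the difference is the same to the tenth at both settings; the methoxy member stays the lower member, at B3LYP-D3(BJ)/def2-SVP and at B3LYP-D3(BJ)/def2-TZVP.

How often such an estimate holds was counted on some computed cases of the class; for further cases it may hold less often.

B3LYP-D3(BJ)/def2-TZVP puts the reaction energies too high: on the same geometries ωB97M-V/def2-TZVP gives -39.7 kcal/mol for the phenyl member and -47.1 kcal/mol for the methoxy member.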